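`C[N:7]=[N+:6]=[N-:8].CCC/[CH:9]=[CH:5]\C`

What is the barrier of this step, when one and the same saddle point can be quoted as several correct numbers?

The ring in which the bonds change has five atoms, N7, N6, N8, C5 and C9, and they react as drawn here: `C[N:7]=[N+:6]=[N-:8].CCC/[CH:9]=[CH:5]\C>>CCC[C@@H:9]1[N:7](C)[N:6]=[N:8][C@@H:5]1C`. N7 carries the methyl group, N8 is the terminal nitrogen and N6 stands between them. C9 bears the propyl group and C5 bears the methyl group. Two bonds form, N7-C9 and N8-C5. The N7-N6 bond and the C9-C5 bond each drop to a single bond. As drawn, from left to right, this step is a 1,3-dipolar cycloaddition of an azide to an alkene.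

Three things are open. How high is the saddle point? How far does its number move from one kind of energy to the next? From which zero is it counted?

For a start, unless something else is named, barriers are counted from the separated molecules and given in electronic energy, in the gas phase, at ωB97M-V/def2-TZVP//B3LYP-D3(BJ)/def2-SVP. The step has a 20.4 kcal/mol barrier at ωB97M-V/def2-TZVP//B3LYP-D3(BJ)/def2-SVP in the gas phase, in electronic energy, above the separated molecules. Zero-point energy comes next, with a 21.5 kcal/mol barrier at ωB97M-V/def2-TZVP//B3LYP-D3(BJ)/def2-SVP in the gas phase, in electronic energy with zero-point energy, above the separated molecules. Enthalpy takes its turn, with a 20.9 kcal/mol barrier at ωB97M-V/def2-TZVP//B3LYP-D3(BJ)/def2-SVP in the gas phase, in enthalpy, above the separated molecules. Free energy brings a 34.4 kcal/mol barrier at ωB97M-V/def2-TZVP//B3LYP-D3(BJ)/def2-SVP in the gas phase, in free energy (harmonic, 1 atm), above the separated molecules.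

In the treatment of low modes after Grimme, each vibration's entropy is placed between that of a harmonic oscillator and that of a free rotor, the closer to the rotor the softer the vibration, while zero-point energy and enthalpy stay harmonic. That treatment gives a 34.6 kcal/mol barrier at ωB97M-V/def2-TZVP//B3LYP-D3(BJ)/def2-SVP in the gas phase, in free energy (low modes after Grimme, 1 atm), above the separated molecules. The other standard state brings a 32.5 kcal/mol barrier at ωB97M-V/def2-TZVP//B3LYP-D3(BJ)/def2-SVP in the gas phase, in free energy (harmonic, 1 M), above the separated molecules. With both changes in place, the calculation arrives at a 32.7 kcal/mol barrier at ωB97M-V/def2-TZVP//B3LYP-D3(BJ)/def2-SVP in the gas phase, in free energy (low modes after Grimme, 1 M), above the separated molecules.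

So far the zero has been the separated molecules. The two partners also form a complex, and this minimum at the reactant end of the path is a starting point of its own. Counted from there, the step has a 23.5 kcal/mol barrier at ωB97M-V/def2-TZVP//B3LYP-D3(BJ)/def2-SVP in the gas phase, in electronic energy, above the complex of the two partners. Enthalpy appears as a 22.7 kcal/mol barrier at ωB97M-V/def2-TZVP//B3LYP-D3(BJ)/def2-SVP in the gas phase, in enthalpy, above the complex of the two partners. Free energy appears as a 27.6 kcal/mol barrier at ωB97M-V/def2-TZVP//B3LYP-D3(BJ)/def2-SVP in the gas phase, in free energy (harmonic, 1 atm), above the complex of the two partners. The low-mode treatment appears as a 26.0 kcal/mol barrier at ωB97M-V/def2-TZVP//B3LYP-D3(BJ)/def2-SVP in the gas phase, in free energy (low modes after Grimme, 1 atm), above the complex of the two partners.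

How far apart do the two zeros lie? Counted from the complex of the two partners the barrier in electronic energy at B3LYP-D3(BJ)/def2-SVP in the gas phase is 4.2 kcal/mol higher than counted from the separated molecules. One caution: in a basis of this size each partner borrows the other's basis functions once the two are close, which lowers the complex and the transition state by a few kcal/mol against the separated molecules (basis-set superposition).

Where does the step lead? N7, N6, N8, C5 and C9 now make up the ring of `CCC[C@H]1[C@@H](C)N=NN1C`. The calculation finds a -28.0 kcal/mol reaction energy at ωB97M-V/def2-TZVP//B3LYP-D3(BJ)/def2-SVP in the gas phase, in electronic energy, between the minima at the two ends of the path. The step also has a -23.2 kcal/mol reaction energy at B3LYP-D3(BJ)/def2-SVP in the gas phase, in electronic energy, between the minima at the two ends of the path.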